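Which bonds have to be made and broken to take `CO[C:7](OC)=[C:3]=O.C[C:9]#[CH:5]>>CO[C:7]1(OC)[C:3](=O)[C:9](C)=[CH:5]1` from left to right?

As drawn, from left to right, this step is a [2+2] cycloaddition of a ketene with an alkyne to a cyclobutenone.

The bonds to be made are C7-C5 and C3-C9, and each of them joins an atom of the left-hand molecule to an atom of the right-hand one. As drawn, nothing has to break outright: every pair of atoms bonded on the left is still bonded on the right. Two of those bonds change their order. C7-C3 drops to a single bond, and C9-C5 drops to a double bond.

Now take the two molecules in turn. The left-hand one is dimethoxyketene, a chain of two carbons and an oxygen joined by two double bonds. C7 stands at one end of that chain and carries two methoxy groups, each attached through its oxygen. C3 is the middle atom: it has a double bond to C7, a double bond to the oxygen, and no other substituent.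

The right-hand molecule is propyne, with a triple bond between C9 and C5. C9 carries the methyl group, and C5 is the terminal carbon with its one hydrogen.

The pairing as drawn puts the hydrogen-bearing C5 on the carbon with the two methoxy groups, and the methyl-bearing C9 on the carbon with the oxygen.

What is new in the product is a four-membered ring of C7, C3, C9 and C5, all carbon. C7 now holds both methoxy groups on a ring carbon with single bonds only, C3 is a ring ketone carbon, and the remaining double bond of the ring carries the methyl group at C9 and the hydrogen at C5. Every atom of both molecules stands in this one product.

In this class two molecules meet at the saddle point; level, geometries and harmonic frequencies: B3LYP-D3(BJ)/def2-SVP; ideal gases, 298.15 K, 1 atm each; barriers count from the separated molecules. The Gibbs free energy of activation is the electronic barrier plus the changes in zero-point energy and thermal enthalpy, plus the entropy term, which is minus the temperature times the change in entropy. This reaction's barrier: 9.5 kcal/mol in electronic energy, 20.8 kcal/mol in free energy; the correction is +11.3 kcal/mol. The entropy term alone comes to +11.2 kcal/mol: at the saddle point two molecules move as one unit, and free motion has turned into vibration. In the 70 reactions counted for this class the median correction is +11.9 kcal/mol, four in five from +10.2 kcal/mol to +13.6 kcal/mol; here it lies inside that range. What to try on a further reaction of the class: add 11.9 kcal/mol, allow a margin of 1.7 kcal/mol; at least four cases in five stayed inside that. Here: 21.4 kcal/mol by the sum, 20.8 kcal/mol by the calculation: 0.6 kcal/mol apart, inside the margin.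

How often such an estimate holds was counted on some computed cases of the class; for further cases it may hold less often.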